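`C[C:9](OC[CH:4]=[O:8])([OH:7])[CH:1]=O`

As drawn, C9 in the reactant `C[C:9](OC[CH:4]=[O:8])([OH:7])[CH:1]=O` carries four groups: a methyl group, a hydroxyl group made of O7 and H7, a formyl group whose carbon is C1, and an ether oxygen. That oxygen is joined through a methylene carbon to C4, the carbon of another formyl group, whose oxygen is O8, and C1 and C4 each bear one hydrogen. The product is drawn as `C[C:9](OC[CH:4]([OH:8])[CH:1]=O)=[O:7]`. The steps classed with this one are steps that start from one molecule, taken from two public data sets and computed anew; they share one pattern of bonds with it: a carbon-carbon bond forms, a hydrogen-oxygen bond forms, a carbon-carbon bond breaks, a hydrogen-oxygen bond breaks, a carbon-oxygen single bond becomes a double bond and a carbon-oxygen double bond becomes a single bond. The sorting looks at the changing bonds and at which of them share an atom, at nothing beyond in the molecule; the members hold up to 10 non-hydrogen atoms. The C9-C1 bond breaks and the C4-C1 bond forms, carrying the formyl group from C9 to C4. In the same step the O7-H7 bond breaks and the O8-H7 bond forms. C9-O7 rises to a double bond and C4-O8 drops to a single bond. At the saddle point the reacting atoms C9, C1, C4, O8, H7 and O7 form a ring of six atoms. New in the product are an ester group, in which C9 bears the carbonyl oxygen O7, the methyl group and the ether oxygen, and a hydroxyl group on C4, which also bears the formyl group through C1 and the methylene carbon. Electronic energies in the gas phase, barriers from the minimum at the reactant end of the path; both levels on geometries from B3LYP-D3(BJ)/def2-SVP. The barrier of this step: 44.9 kcal/mol at B3LYP-D3(BJ)/def2-SVP; 50.4 kcal/mol at ωB97M-V/def2-TZVP; the move, +5.5 kcal/mol. The 178 steps of its class computed alike show +4.3 kcal/mol in the median for that change, eight of ten between +1.9 kcal/mol and +7.0 kcal/mol: this step lies inside that span. What carries over to a next step computed alike is the barrier at B3LYP-D3(BJ)/def2-SVP plus the class's median, with an allowance of 2.7 kcal/mol, as an estimate of the barrier at ωB97M-V/def2-TZVP: of the steps counted, eight of ten or more bear that out. Taken as it is, this step's barrier at B3LYP-D3(BJ)/def2-SVP misses the one at ωB97M-V/def2-TZVP by 5.5 kcal/mol; adding the median gives 49.2 kcal/mol and leaves 1.2 kcal/mol: within the allowance. This step belongs to the 178 steps counted.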